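Look at what is drawn in front of you, `C/[N:3]=[N+:7](\C)[N-:9]C(C)=O` and `[CH2:6]=[CH:8]OC(C)=O`. You see three nitrogens in a row. N3 and N7 each carry a methyl group, and the end atom N9 carries an acetyl group. On the alkene, C8 carries the acetate oxygen and C6 is a bare methylene end. Here is the whole step for the acetyl member: `CC(=O)[N-:9]/[N+:7](C)=[N:3]/C.CC(=O)O[CH:8]=[CH2:6]>>CC(=O)O[C@H:8]1[N:3](C)[N:7](C)[N:9](C(C)=O)[CH2:6]1`. The new bonds are N3-C8 and N9-C6. The ring drawn in the product has five members.

What changes in the second member? In `C/[N:3]=[N+:7](\C)[N-:9]C(=O)OC` a methoxycarbonyl group stands on N9 in place of the acetyl group, and everything else stays. Both groups attach through a carbonyl carbon; the methoxycarbonyl group has a methoxy oxygen on that carbon where the acetyl group has a methyl. You are looking at a change directly on an atom that gains a bond.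

What would you say from the structures alone? The forecaster reasoned that electron flow from the alkene into the nitrogen chain would govern the step. It argued that a better acceptor at N9 should lower the barrier. The forecaster thought the ester oxygen would feed its lone pair back into the carbonyl and soften its pull. The acetyl group should then drain more charge from N9. The forecaster expected the acetyl member to have the lower barrier; it also guessed how wide the gap would be.

Before any number, one convention: unless something else is named, an energy here is an electronic energy at ωB97M-V/def2-TZVP on geometries from B3LYP-D3(BJ)/def2-SVP in the gas phase, and a barrier is counted from the separated molecules. Take the order of the two barriers: the blind forecast that the acetyl member would have the lower barrier does not hold: the barrier in electronic energy above the separated molecules at ωB97M-V/def2-TZVP//B3LYP-D3(BJ)/def2-SVP in the gas phase for the acetyl member, 10.1 kcal/mol, is higher than that for the methoxycarbonyl member, 9.0 kcal/mol. The blind forecast of 1.2 kcal/mol for the gap by which the acetyl member would lie below the other, both barriers taken in electronic energy above the separated molecules at ωB97M-V/def2-TZVP//B3LYP-D3(BJ)/def2-SVP in the gas phase, came out 2.3 kcal/mol too large. Going from the acetyl group to the methoxycarbonyl group on N9, the barrier in electronic energy above the separated molecules at ωB97M-V/def2-TZVP//B3LYP-D3(BJ)/def2-SVP in the gas phase of the methoxycarbonyl member lies 1.1 kcal/mol below that of the acetyl member.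

What do the transition states look like? You need one more convention here: charges are IAO charges and bond orders are Wiberg bond orders in the IAO basis, at B3LYP-D3(BJ)/def2-SVP. Start with the bond at the changed atom, N9-C6, and the charges around it: the two members are about the same in the share of its change in bond order that N9-C6 has made, the charge on N9, the charge on C8 and the charge on C6, all at the transition state.

Now go to the other new bond, N3-C8. How far has it come? The share of its change in bond order that N3-C8 has made at the transition state of the acetyl member, 41%, is larger than that at the transition state of the methoxycarbonyl member, 35%. What charge sits on its nitrogen? At N3 the calculation has a charge of -0.20 e on N3 at the transition state of the acetyl member beside a charge of -0.22 e on N3 at the transition state of the methoxycarbonyl member.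

How evenly do the two new bonds change within each member? At the transition state of the acetyl member, N3-C8 and N9-C6 are about equally far along, and at the transition state of the methoxycarbonyl member, N9-C6 and N3-C8 are about equally far along.

Where does the step end? The reaction energy in electronic energy between the separate, relaxed molecules of the two sides at ωB97M-V/def2-TZVP//B3LYP-D3(BJ)/def2-SVP in the gas phase for the methoxycarbonyl member, -48.5 kcal/mol, is higher than that for the acetyl member, -55.6 kcal/mol.

How far does the effect hang on the method? The barrier in electronic energy above the separated molecules at B3LYP-D3(BJ)/def2-SVP in the gas phase for the methoxycarbonyl member, 2.3 kcal/mol, is lower than that for the acetyl member, 3.4 kcal/mol.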